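What actually changes in `C/[CH:4]=[C:3](\[NH2:7])[C:8]1(O)OO1>>C[CH:4]([C-:3]=[NH2+:7])[C:8]1(O)OO1`, and how should I read the barrier of this step?

Let us begin with the bonds: C8-C4 has to be made and C8-C3 has to be broken. This step is classed by the bonds that change in it: a carbon-carbon bond forms, a carbon-carbon bond breaks, a carbon-nitrogen single bond becomes a double bond and a carbon-carbon double bond becomes a single bond; the other members are steps that start from one molecule, taken from a public data set and computed anew, that share this pattern. For the class it counts which bonds change and which of them share an atom, nothing else in the molecule; no member has more than 10 non-hydrogen atoms.

Take the drawing patiently, one atom at a time. The reactant has a double bond between C4 and C3. C4 carries a methyl group and one hydrogen. C3 carries the amino group through N7, and its remaining bond goes to C8. C8 is the carbon of a three-membered ring closed by two oxygen atoms, and it also bears a hydroxy group, so three oxygen bonds and the bond to C3 fill its four places. The reactant as drawn has no formal charges.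

In the product, C8 is bonded to C4, which is now a saturated carbon with four neighbours: the methyl carbon, a hydrogen, C3 and C8. C3-C4 drops to a single bond and C3-N7 rises to a double bond. C3 has two neighbours, C4 and N7, and bears a formal negative charge. N7, with its two hydrogens, bears a formal positive charge.

B3LYP-D3(BJ)/def2-SVP, gas phase, for energies, geometries and harmonic frequencies alike; in this class one molecule passes through the saddle point, and both barriers count from the minimum at the reactant end of the path. To the electronic barrier is added the change in zero-point energy, the energy that a molecule's vibrations keep even at absolute zero. -1.9 kcal/mol: that is the correction of this step, whose barrier is 74.4 kcal/mol in electronic energy and 72.5 kcal/mol with zero-point energy. Over 110 counted steps of the class: a median correction of -2.0 kcal/mol, -2.6 kcal/mol to -1.6 kcal/mol for four in five; this step's correction lies inside that range. For a further step of the class: its electronic barrier less 2.0 kcal/mol, margin 0.6 kcal/mol: enough in at least four of five counted steps. 74.4 kcal/mol less 2.0 kcal/mol leaves 72.4 kcal/mol; computed: 72.5 kcal/mol; the gap, 0.1 kcal/mol, lies inside the margin.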